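Notes to self on `c1(ccc2CC[C@@H](N(C)C[C:8]#[CH:9])c2c1)O.[N:2](c1ccc(cc1)OC)=[N+:1]=[N-:7]>>c1cc(cc2[C@H](N(C[c:8]3[n:2]([n:1][n:7][cH:9]3)-c3ccc(cc3)OC)C)CCc12)O`.

The forecaster thought first of the bending that both partners would need before much bonding could pay back. The drawing shows a cycloaddition of an azide to a terminal alkyne that gives the 1,5-triazole. C9-N7 and C8-N2 are the two bonds that form, and the product carries a five-membered triazole ring. C8 bears the methylene linked to the amine nitrogen, and C9 bears a hydrogen. N2 bears the anisyl ring, and N7 is the end nitrogen of the azide.

The forecaster saw the drawings, the changing bonds, the method and the questions, and no number. The forecaster reasoned that an unactivated alkyne would offer little orbital help. The forecaster judged that the methoxy group would raise the azide's donor level slightly and that no marked acceleration should come of it. It also expected a small penalty from the two substituents standing adjacent in the forming ring. The forecaster assumed that contacts between the aryl rings would stabilise the two reactants and that part of this stabilisation would be lost at the saddle point. That loss should push the barrier upward. The forecaster concluded with one figure for the barrier from all of this.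

For the transition state the forecaster pictured two forming bonds of unequal length. The forecaster reasoned that C8-N2 would be the longer because the group on C8 and the aryl group on N2 should repel each other. It argued that C9-N7 could advance further at little cost and would be the shorter bond.

Now the calculation. A neural network potential named OrbMol v2 supplied the energies and geometries. The potential approximates ωB97M-V with def2-TZVPD. A small network taught on similar steps at the potential's target DFT level corrected geometries and energies alike. Barriers count from the two partners' complex, in gas-phase electronic energy.

How high is the climb? The calculation yields a barrier that comes to 24.5 kcal/mol. The blind guess of 22.0 kcal/mol for the barrier lay 2.5 kcal/mol too low. The whole step carries an energy of reaction of -66.9 kcal/mol from the first minimum to the last. A single conformer and arrangement of the partners was followed, and a lower one may exist.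

Next, the bonds themselves. Charges and Wiberg bond orders were computed with GFN2-xTB. The two forming bonds appear as C9-N7 with a bond order of 0.29 at the saddle point and C8-N2 with a bond order of 0.23. For the bonds of the alkyne and the azide, the same structure has C9-C8 with a bond order of 2.58, N2-N1 with a bond order of 1.45 and N1-N7 with a bond order of 2.07.

Lengths are worth noting for reference on the product side, where the ring holds C9-N7 measuring 1.36 Å at the path's end and C8-N2 measuring 1.36 Å at the end of the path. At the transition state itself, the optimised structure has C9-N7 at 2.12 Å at the saddle point. The forecast of 2.07 Å for C9-N7 proved 0.05 Å too short. For the partner bond, the same structure has C8-N2 measuring 2.16 Å in the transition state. The forecast of 2.23 Å for C8-N2 lay 0.07 Å too long.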